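Note to self, on one bond: how much energy does it cost to join these two carbons? The reaction as drawn: `O1[CH:4][C@@H](O)C[C@@H]1n1c(=O)[nH]c(=O)cc1.O=C([CH:8]=[CH2:9])OC>>O=C([CH:8][CH2:9][C@@H:4]1O[C@H](C[C@@H]1O)n1c([nH]c(cc1)=O)=O)OC`.

The change drawn is an attack of a carbon radical on an alkene that carries an acceptor group.

Read the structures before anything else. The substrate has a five-membered ring of four carbons and one oxygen. One ring carbon carries a six-membered ring with two carbonyl groups, attached through nitrogen, and another carries a hydroxyl group. C4 is the radical carbon: it holds one hydrogen and is bonded to the ring oxygen and to the carbon with the hydroxyl group. In the methyl acrylate, the ester group sits on C8, and C9 is the methylene end of the double bond.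

Now the bonds. C4-C9 forms. C9-C8 drops to a single bond. In the product, C8 is the radical carbon, next to the ester group.

Open questions: how long is the new bond at the transition state, and what does the alkene bond look like there? Begin with the alkene as drawn, which has a C9-C8 distance of 1.33 Å in the path's first minimum. The computed saddle point has a C4-C9 separation of 2.29 Å in the transition state, alongside C9-C8 measuring 1.35 Å at the saddle point. On the other side of the step, the structure has C4-C9 at 1.54 Å at the product end of the path and C9-C8 measuring 1.48 Å at the product end of the path.

That leaves the energy question from the top, and where the step finishes. For the energies, gas-phase electronic energy is meant, measured from the complex of both partners. The source of both energies and geometries is OrbMol v2 (a neural network potential). Joining C4 to C9 costs a barrier of 10.1 kcal/mol. The balance of the step is a -20.7 kcal/mol reaction energy, from one end of the path to the other. The start is one located arrangement of the partners, in one conformer, which need not be the lowest. The potential approximates ωB97M-V in def2-TZVPD.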